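What sits at the atoms that react? The reaction as drawn is `O=[S@:6]1[CH2:1][CH:5]=[CH:3][C@H:2](Cc2ccccc2)[O:9]1>>O=[S:6]=[O:9].c1ccc(C/[CH:2]=[CH:3]/[CH:5]=[CH2:1])cc1`.

As drawn, from left to right, this step is a retro-hetero-Diels-Alder loss of sulfur dioxide from a sultine to a diene.

What does the reactant carry? The sultine `O=[S@:6]1[CH2:1][CH:5]=[CH:3][C@H:2](Cc2ccccc2)[O:9]1` is a six-membered ring of S6, C1, C5, C3, C2 and O9. S6 bears an exocyclic oxo oxygen beside its ring bonds to C1 and O9, and it is drawn as a stereocentre. C1 is a ring methylene group. C2, the second stereocentre, bears one hydrogen and a benzyl group and is bonded to O9. C5 and C3 are the two ring carbons joined by the double bond.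

What stands on the product side? The first molecule, `O=[S:6]=[O:9]`, is sulfur dioxide, with S6 at its centre between O9 and the oxygen that was the oxo group. The second, the diene `[CH2:1]=[CH:5]/[CH:3]=[CH:2]/Cc1ccccc1`, is an open chain that runs from C1, its methylene end, through C5 and C3 to C2, which bears the benzyl group. Its C3-C2 double bond is drawn trans.

Which bonds are gone, and which are new? Two ring bonds break: C1-S6 and C2-O9. C1-C5 rises to a double bond, C3-C2 rises to a double bond, and C5-C3 drops to a single bond. At the sulfur, O9-S6 rises to a double bond. Neither S6 nor C2 is a stereocentre on the product side.

In this class one molecule becomes two; for both reaction energies the reactant side's energy is taken off the product side's: a difference between the separate, relaxed molecules of the two sides; a single level serves throughout, B3LYP-D3(BJ)/def2-SVP in the gas phase, for geometries and harmonic frequencies too; 298.15 K, every species an ideal gas at 1 atm.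

This step's reaction energy is 16.4 kcal/mol in electronic energy and -0.5 kcal/mol in free energy: a correction of -16.9 kcal/mol.

One molecule ends as two, so vibration has turned into free motion: the entropy term alone comes to -14.4 kcal/mol; the rest of the correction, -2.5 kcal/mol, is zero-point energy and thermal enthalpy.

Whatever the class, over 8,144 computed steps in which one molecule becomes two, the largest with 24 non-hydrogen atoms, the corrections centre on a median of -15.1 kcal/mol, with four in five between -17.1 kcal/mol and -13.3 kcal/mol; for a similar step of a class not counted here: take 15.1 kcal/mol off its electronic reaction energy; margin 2.0 kcal/mol. That margin comes from the steps counted, most of which lose a small molecule, and does not hold for every class: many steps that split a molecule take off about 18 kcal/mol.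

Set apart as this class, 326 counted steps show a median correction of -16.3 kcal/mol, with -17.0 kcal/mol to -15.7 kcal/mol for four in five; this step lies inside that range.

For a further step of the class: take 16.3 kcal/mol off its electronic reaction energy to obtain the one in free energy; margin 0.7 kcal/mol (how far that range reaches from its median); neither margin says how accurate a reaction energy is at this level: each measures the spread of the correction.

On this step, by the count of molecules alone, 16.4 kcal/mol less 15.1 kcal/mol gives 1.3 kcal/mol, 1.8 kcal/mol from the computed -0.5 kcal/mol: inside the count's margin of 2.0 kcal/mol.

Worked with the class's median, 16.4 kcal/mol less 16.3 kcal/mol comes to 0.1 kcal/mol, 0.6 kcal/mol from the computed -0.5 kcal/mol, inside the class's margin of 0.7 kcal/mol; on this step the class's rule is the closer of the two. The def2-SVP basis is too small for the bonds of oxidised sulfur. B3LYP-D3(BJ)/def2-SVP puts this step's electronic reaction energy too high: on the same geometries ωB97M-V/def2-TZVP gives +10.3 kcal/mol.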